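`C[Se:2]c1cc(F)cc(F)c1.C1CC1[C:7](=[O:4])[O:9][OH:8]`

Let us read the board from the left. Se2 carries a methyl group and a phenyl ring with two fluorine atoms on it, so it has two carbon neighbours. The other molecule is a peracid: C7 bears a cyclopropyl group, a double bond to O4 and a single bond to O9. O9 is joined to O8, and O8 holds H8. Here is the whole change: `C[Se:2]c1cc(F)cc(F)c1.C1CC1[C:7](=[O:4])[O:9][OH:8]>>C[Se@@:2](c1cc(F)cc(F)c1)=[O:8].C1CC1[C:7]([OH:4])=[O:9]`

As drawn, from left to right, this step is an oxidation of a selenide to the selenoxide by a peracid.

Now we compare the two sides atom by atom. O8 has left O9 and sits on Se2, so Se2-O8 forms and O8-O9 breaks. H8 has moved from O8 to O4, so H8-O4 forms and O8-H8 breaks. Around C7, O4 and O9 trade places: C7-O4 drops to a single bond and O9-C7 rises to a double bond. The methyl group, the cyclopropyl group and the two fluorine atoms stay where the drawing has them.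

Two conventions for the walk along the path. Unless something else is named, an energy here is an electronic energy at B3LYP-D3(BJ)/def2-SVP in the gas phase and a barrier is counted from the complex of the two partners. By bond order is meant the Wiberg bond order in the IAO basis.

Our eyes go to Se2-O8, H8-O4, O8-H8 and O8-O9. In the calculation, the point at 4% of the stretch of the path in which the bonds change has an electronic energy at B3LYP-D3(BJ)/def2-SVP in the gas phase of 9.9 kcal/mol above the complex of the two partners, with 2.63 Å for Se2-O8 (bond order 0.09), 1.79 Å for H8-O4 (0.09), 0.99 Å for O8-H8 (0.75), 1.47 Å for O8-O9 (0.89).

How high is the climb from the complex? The computed climb comes out as a barrier of 14.5 kcal/mol above the complex of the two partners, in electronic energy at B3LYP-D3(BJ)/def2-SVP in the gas phase. Beside it we set a barrier of 22.6 kcal/mol above the complex of the two partners, in electronic energy at ωB97M-V/def2-TZVP//B3LYP-D3(BJ)/def2-SVP in the gas phase.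

Where on the way does the transition state lie? The transition state is reached at 39% of the stretch of the path in which the bonds change. And how far have the four bonds come at that spot? At the transition state the four forming and breaking bonds stand, on average, at 24% of their change in bond order; under 40% counts as early and over 60% as late, so it is early; the per cent of the stretch measures something else, the place on the way.

Set O8-H8 beside O8-O9 and beside Se2-O8: which is further along at the transition state? At the transition state, O8-O9 is further along than O8-H8, and Se2-O8 is further along than O8-H8 at the transition state.

Do the bonds change together or one after the other along the whole path? Along the path O8-O9 changes before O8-H8, and along the path O8-H8 lags behind Se2-O8. The path runs in one stage.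

What about H8, between O8 and O4? Along the path H8-O4 and O8-H8 change together. O8-H8 is half changed at 91% of the stretch of the path in which the bonds change, and H8-O4 is half changed at 91% of that stretch.

We turn to O8 and its three bonds. The calculation has it that the point at 99% of the stretch of the path in which the bonds change has an electronic energy at B3LYP-D3(BJ)/def2-SVP in the gas phase of 8.3 kcal/mol below the complex of the two partners, with 1.78 Å for Se2-O8 (bond order 1.05), 1.07 Å for H8-O4 (0.62), 1.48 Å for O8-H8 (0.24), 2.33 Å for O8-O9 (0.04). From the point at 99% of that stretch the energy has 24.5 kcal/mol yet to fall to the minimum at the product end of the path. The calculation finds a reaction energy of -32.8 kcal/mol between the minima at the two ends of the path, in electronic energy at B3LYP-D3(BJ)/def2-SVP in the gas phase.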